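Notes to self on a four-centre step, forecast against calculation. The forecaster could see the two drawn molecules, the list of bonds that change, the method and the medium. It could see no energy, no length and no bond order of the calculation.

The structures come to begin with. Partner A is `[H]/N=[C:9](/C)[NH2:1]`, which bears N1 and C9, and partner B is `C/[CH:8]=[CH:7]\N`, which bears C7 and C8. In `[H]/N=[C:9](/C)[NH2:1]`, C9 carries a methyl group, an imine nitrogen and the amino nitrogen N1. In `C/[CH:8]=[CH:7]\N`, C8 carries a methyl group and C7 carries an amino group. The product is `[H]/N=[C:9](/C)[C@H:8](C)[CH:7](N)[NH2:1]`. Reading the drawings: C9-C8 forms, N1-C7 forms, C9-N1 breaks, and C7-C8 drops to a single bond. The amino group N1 moves from C9 onto C7, and C7 ends up with two amino groups. The reacting atoms C9, C8, C7 and N1 form a ring of four atoms at the transition state.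

Now the forecast. The forecaster reasoned that C8 would act as the nucleophile toward a mildly electrophilic C9. It thought that N1 would serve as an internal nucleophile for a cation-like C7, which it pictured as stabilised by the amino group already there. This push-pull pattern was expected to take something off the barrier. The forecaster argued that the tight ring geometry and the cleavage of a strong carbon-nitrogen bond should nonetheless keep the barrier high. For the geometry, it expected C9-N1 to be stretched past its normal length but not severed. The forecaster reasoned that C9-C8 should still be long, since it thought that bonding to a substituted alkene carbon would come slowly. Making and breaking of bonds were expected to be roughly balanced at the saddle point, and the forecaster judged that the reaction would release only some energy, so it guessed a central transition state.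

On to the computed numbers, geometry ahead of energy. The amino bond of partner A starts with C9-N1 measuring 1.37 Å at the reactant end of the path, and the optimised saddle point has C9-N1 measuring 1.59 Å at the transition state. The forecast of 1.95 Å for C9-N1 came out 0.36 Å too long. The new carbon-carbon contact shows C9-C8 measuring 1.69 Å, against C9-C8 measuring 1.53 Å at the product end of the path. For this length, the blind forecast of 2.15 Å for C9-C8 at the transition state came out 0.46 Å too long. The remaining ring contact has N1-C7 measuring 2.01 Å.

For the energy I need the convention: energies are given in electronic energy at M06-2X/def2-TZVP//B3LYP-D3(BJ)/def2-SVP in the gas phase, unless something else is named, and a barrier is counted from the separated molecules. Splitting the saddle point into its two pieces, the calculation finds 49.3 kcal/mol of electronic energy to distort partner A into its transition-state shape at B3LYP-D3(BJ)/def2-SVP in the gas phase. The other fragment needs 25.3 kcal/mol of electronic energy to distort partner B into its transition-state shape at B3LYP-D3(BJ)/def2-SVP in the gas phase. Set against these is an electronic interaction energy of -22.6 kcal/mol between the two distorted partners at the transition state at B3LYP-D3(BJ)/def2-SVP in the gas phase. At the geometry level this comes out as a 51.9 kcal/mol barrier in electronic energy above the separated molecules at B3LYP-D3(BJ)/def2-SVP in the gas phase. The single-point energy yields a 55.6 kcal/mol barrier in electronic energy above the separated molecules at M06-2X/def2-TZVP//B3LYP-D3(BJ)/def2-SVP in the gas phase. As to the height, the blind forecast of 46.0 kcal/mol for the barrier in electronic energy above the separated molecules at M06-2X/def2-TZVP//B3LYP-D3(BJ)/def2-SVP in the gas phase came out 9.6 kcal/mol too low.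

How far have the bonds come? A definition goes in here: by bond order is meant the Wiberg bond order in the IAO basis, by charge the IAO charge, at B3LYP-D3(BJ)/def2-SVP. C9-C8 has covered 75% of the way to its product bond order at the transition state, and N1-C7 has covered 42% of the way to its product bond order. C9-N1 has covered 35% of the way to its product bond order. On average the three forming and breaking bonds stand at 51% of their change in bond order. On where the saddle point lies: the blind forecast that the transition state would be central holds: this is a central transition state.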